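`C[O:1][C@H:4]1C[O:7][C@H:2]1C`

Look at the two structures with me, and begin where the forecaster began. The forecaster thought at once of a neutral swap of two carbon-oxygen bonds. It pictured the methoxy oxygen O1 attacking C2 from the side opposite O7, while it pictured O7 closing onto C4 and pushing O1 off that carbon.

What can you read off the drawing yourself? The reactant is `C[O:1][C@H:4]1C[O:7][C@H:2]1C`, a ring of four atoms that holds one oxygen, O7. C4 carries the methoxy group through O1, and its ring neighbour C2 carries a methyl group. The product is `C[O:1][C@H:2](C)[C@H:4]1C[O:7]1`, a ring of three atoms made of O7, C4 and the methylene carbon. C2 now stands outside the ring and bears both the methyl group and the methoxy group. With labels the whole step is `C[O:1][C@H:4]1C[O:7][C@H:2]1C>>C[O:1][C@H:2](C)[C@H:4]1C[O:7]1`. O1-C2 forms and C4-O7 forms. O7-C2 breaks and O1-C4 breaks. The four reacting atoms make a ring of four at the transition state.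

How high would the barrier be? The forecaster reasoned that no charged nucleophile and no charged leaving group would be there to help. It reasoned that both oxygens would have to bridge C2 and C4 at once, with two backside displacements bent away from linear. The forecaster reasoned that the partial positive character on the two carbons would find only weak support from the methyl group and the ether oxygens. A very large barrier was therefore expected.

Where would the transition state sit? The forecaster judged the trade of one small ring for another to be close to even in energy. The forecaster argued that a symmetric exchange with such a balance should give a central transition state. For the two bonds at C2 it expected stretched lengths close to each other. The forecaster assumed that the departure of O7 would be the slower partner of the attack by O1, so the breaking bond should be the shorter of the two.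

Now the calculation, geometry before energy. In the reactant it gives an O7-C2 distance of 1.46 Å in the reactant as the data set optimised it and an O1-C4 distance of 1.41 Å. The saddle point has O1-C2 at 1.97 Å and C4-O7 at 1.99 Å and O7-C2 at 2.36 Å and O1-C4 at 1.74 Å at the transition state, and its vibrations include a single imaginary frequency of 565i cm-1. For the two new bonds in the product the calculation gives an O1-C2 distance of 1.43 Å in the product as the data set optimised it and a C4-O7 distance of 1.44 Å.

How far has each bond come? A convention is needed here: by bond order is meant the Wiberg bond order in the IAO basis, by charge the IAO charge, at B3LYP-D3(BJ)/def2-SVP on the data set's geometries. For the two bonds that break, the calculation says that O7-C2 stands at 77% of its change in bond order at the transition state, and O1-C4 stands at 46% of its change in bond order. For the two bonds that form, O1-C2 stands at 41% of its change in bond order, and C4-O7 stands at 27% of its change in bond order. Over the whole set, on average the four forming and breaking bonds stand at 48% of their change in bond order. What about the ring oxygen? On it the calculation puts a charge of -0.43 e on O7 in the reactant as the data set optimised it and a charge of -0.60 e on O7 at the transition state.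

Then the energies, and again a convention comes in front: unless something else is named, an energy here is an electronic energy with zero-point energy at B97-D3/def2-mSVP in the gas phase, and a barrier is counted from the reactant as the data set optimised it. The energies at B97-D3/def2-mSVP are those of the data set of Grambow, Pattanaik and Green; the set checked that the motion of the imaginary mode fits the bonds that change and reports no path followed down from the saddle point; bond orders, charges and any energy named at B3LYP-D3(BJ)/def2-SVP are ours, on the data set's geometries. The calculation gives a 61.6 kcal/mol barrier in electronic energy with zero-point energy at B97-D3/def2-mSVP in the gas phase (above the reactant as the data set optimised it). For the balance between the two sides it gives a reaction energy of 3.2 kcal/mol in electronic energy with zero-point energy at B97-D3/def2-mSVP in the gas phase (between the two sides as the data set optimised them). The way back has a reverse barrier of 58.4 kcal/mol in electronic energy with zero-point energy at B97-D3/def2-mSVP in the gas phase (above the product as the data set optimised it).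

That leaves the verdicts, which you can take one at a time. On the height: the blind forecast of 57.0 kcal/mol for the barrier in electronic energy with zero-point energy at B97-D3/def2-mSVP in the gas phase (above the reactant as the data set optimised it) came out 4.6 kcal/mol too low. On where the saddle point sits: the blind forecast that the transition state would be central holds: the saddle point is central. On the forming bond at C2: the blind forecast of 2.05 Å for O1-C2 at the transition state came out 0.08 Å too long, which counts as a hit. On the breaking bond at C2: the forecast of 1.98 Å for O7-C2 came out 0.38 Å too short.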